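`C[Si](C)(C)O[CH2:4][CH2:8][S@@:7](C)=[O:1]>>C[S:7][OH:1].C[Si](C)(C)O[CH:4]=[CH2:8]`

`COc1ccccc1[CH2:4][CH2:8][S@@:7](C)=[O:1]>>COc1ccccc1[CH:4]=[CH2:8].C[S:7][OH:1]`

Read from left to right, both reactions drawn here are of one class: each is a sulfoxide syn elimination.

The single change between the two structures is the group on C4. The trimethylsiloxy member has an oxygen atom on C4, and that oxygen carries a silicon atom with three methyl groups. The 2-methoxyphenyl member has a benzene ring on C4, bonded through a ring carbon, with a methoxy group on the neighbouring ring carbon. The rest of the two reactants is the same. Each is a methyl sulfoxide: S7 bears a methyl group and a double bond to O1, and it is joined to the methylene carbon C8, which is bonded to C4. Besides the varied group, C4 carries H4 and a further hydrogen. In both reactions the H4-O1 bond forms, and the H4-C4 bond and the C8-S7 bond break. C4-C8 rises to a double bond, and S7-O1 drops to a single bond. The varied group sits directly on a reacting atom, C4, which loses its bond to H4. Both reactions give methanesulfenic acid, in which S7 keeps its methyl group and O1 bears the former H4. The second product is an alkene made of C4 and C8, and the varied group stays on C4.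

Both members' barriers are counted from the reactant at its lowest located minimum; two barriers that lie 1.0 kcal/mol or less apart count as too close to call; the kind of energy and the medium stay the same throughout: electronic energy, in the gas phase; one set of geometries, from B3LYP-D3(BJ)/def2-SVP, serves both levels. The trimethylsiloxy member comes to a barrier of 39.3 kcal/mol at M06-2X/def2-TZVP, the 2-methoxyphenyl member to one of 34.7 kcal/mol: the two lie 4.6 kcal/mol apart, and the 2-methoxyphenyl member has the lower barrier. At ωB97M-V/def2-TZVP, the trimethylsiloxy member has a barrier of 40.1 kcal/mol and the 2-methoxyphenyl member one of 36.6 kcal/mol; the 2-methoxyphenyl member's is the lower by 3.5 kcal/mol. With the change of level the trimethylsiloxy member's barrier moves by +0.8 kcal/mol and the 2-methoxyphenyl member's by +1.9 kcal/mol; the gap between the two, counted as the 2-methoxyphenyl member's barrier less the trimethylsiloxy member's, changes from -4.6 kcal/mol to -3.5 kcal/mol, by 1.1 kcal/mol. With 72 pairs of 66 reactions of this class counted, the sizes of the moves have these medians: 1.7 kcal/mol for a barrier, 0.1 kcal/mol for a gap; for eight of ten gaps the move is 0.4 kcal/mol or less; the order that is called at M06-2X/def2-TZVP, in 55 pairs, stands at ωB97M-V/def2-TZVP in 55, is turned round in none and is too close to call in none; this pair is among those counted. Where a further pair of the class comes in, the estimate of the gap at ωB97M-V/def2-TZVP is the gap at M06-2X/def2-TZVP, to within 0.4 kcal/mol in eight cases of ten; the barriers themselves move at least twice as far: 1.7 kcal/mol in the median against 0.1 kcal/mol; what is counted is how the change of level carries through a pair, not the error of either level. Worked on this pair: a move of 1.1 kcal/mol, beyond the 0.4 kcal/mol that eight of ten keep; the pair's order holds: the 2-methoxyphenyl member has the lower barrier at M06-2X/def2-TZVP and at ωB97M-V/def2-TZVP.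

How often such an estimate holds was counted on some computed cases of the class; for further cases it may hold less often.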